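`C1CC1[N+:4](=[CH2:9])[O-:8].N#C[C:7]#[C:3]C#N`

I start with the bonds. Two have to be made: C9-C7 forms and O8-C3 forms. Nothing has to be broken outright.

Now the partners. One is `C1CC1[N+:4](=[CH2:9])[O-:8]`. N4 carries a formal positive charge, O8 a formal negative one, and C9 is a methylene end joined to N4 by a double bond. A cyclopropyl group sits on N4. The other partner is `N#C[C:7]#[C:3]C#N`. C7 and C3 are joined by a triple bond, and each of them carries one cyano group.

The product is `N#C[C:7]1=[C:3](C#N)[O:8][N:4](C2CC2)[CH2:9]1`. I trace its ring: C7, C3, O8, N4, C9, and back to C7. Five atoms as drawn. C9-N4 drops to a single bond. C7-C3 is a triple bond in the reactant and a double bond in the product. The cyclopropyl group stays on N4, and the cyano groups stay where they were.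

At the transition state the reacting atoms form a ring of five atoms. I note that and move on.

What is open? How high is the climb? Where on the path does the transition state lie? How long are the two new bonds on the way up, and how long at the end? Do the bonds change in one go or in separate stages?

I settle my terms. For bond orders, the charges are IAO charges and the bond orders are of Wiberg's kind, in the IAO basis. For energies, what follows is electronic energy at B3LYP-D3(BJ)/def2-SVP in the gas phase wherever nothing else is named, with each barrier counted from the complex of the two partners.

I walk the path from the reactant end. I stop partway up the climb and look at the two gaps between the partners, from C9 across to C7 and from O8 across to C3. There, 26% into the stretch of the path in which the bonds change, the electronic energy at B3LYP-D3(BJ)/def2-SVP in the gas phase stands at 7.8 kcal/mol above the complex of the two partners; C9-C7 is 2.41 Å long (bond order 0.17), O8-C3 is 2.23 Å long (0.18).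

Next question: where is the top? In the calculation, the transition state comes at 43% of the stretch of the path in which the bonds change. As a verdict on that position, judged by how far the bond changes have come, the transition state is early.

And how high is the top? The path's own level gives a barrier in electronic energy above the complex of the two partners at B3LYP-D3(BJ)/def2-SVP in the gas phase that comes to 9.8 kcal/mol. A second energy on the same geometry gives a barrier in electronic energy above the complex of the two partners at ωB97M-V/def2-TZVP//B3LYP-D3(BJ)/def2-SVP in the gas phase that comes to 10.9 kcal/mol.

Now the sequence question. As for the shape, along the path the bonds change in one stage. For each new bond I ask where its midpoint lies. On the carbon side, C9-C7 is half changed at 53% of the stretch of the path in which the bonds change. On the oxygen side, O8-C3 is half changed at 64% of that stretch.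

One thing remains. I go to the product end of the stretch and look at the closed ring, again at the same two bonds. Here, 100% into the stretch of the path in which the bonds change, the electronic energy at B3LYP-D3(BJ)/def2-SVP in the gas phase stands at 26.7 kcal/mol below the complex of the two partners; C9-C7 is 1.55 Å long (bond order 0.94), O8-C3 is 1.41 Å long (1.01).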